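Let us start with what sits on the reacting atoms. The reactant `CC(=O)[C:9]1([O:5]C)[O:1][CH:6]1O` holds a ring of three atoms: C9, O1 and C6. C9 carries an acetyl group and a methoxy group, and the oxygen of that methoxy group is O5. C6 carries a hydroxyl group and a hydrogen. In the product `CC(=O)[C:9](=[O:1])[CH:6](O)[O:5]C` the small ring is gone, the methoxy group stands on C6 beside the hydroxyl group, and C9 is a ketone carbon next to the acetyl group. Read off the two drawings, C6-O1 breaks, C9-O5 breaks, C6-O5 forms, and C9-O1 rises to a double bond. The four reacting atoms C9, O5, C6 and O1 form a ring of four atoms at the transition state.

What would one expect from the drawings alone? The forecaster reasoned that the lone pairs of the hydroxyl group could feed into C6 as the ring bond there stretches. It reasoned that the acetyl group would punish positive charge at C9, so the ring should open at C6. The forecaster pictured O5 bridging toward C6 while the ring opens, and it expected the bond from C9 to the methoxy oxygen to give way only once O5 is well bonded to C6. An opening followed by a transfer was therefore expected, a path in two stages over one saddle. The forecaster thought that the need to build the bridged arrangement would keep the transition state in the middle. It judged that a neutral rearrangement with no outside help should still cost a good deal.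

Now we walk the path, and we need two conventions. For the bonds, by bond order is meant the Wiberg bond order in the IAO basis. For the energies, the level is B3LYP-D3(BJ)/def2-SVP in the gas phase and the energies are given in electronic energy, unless something else is named; a barrier is counted from the minimum at the reactant end of the path.

We stop a little way into the stretch and look at the three-membered ring and at the methoxy oxygen: at 25% of the stretch of the path in which the bonds change the electronic energy at B3LYP-D3(BJ)/def2-SVP in the gas phase is 18.9 kcal/mol above the minimum at the reactant end of the path, with C6-O5 at 2.41 Å (bond order 0.05), C6-O1 at 2.03 Å (0.44), C9-O5 at 1.42 Å (0.88). We can also ask of each ring-side bond where its own midpoint falls. The calculation gives that C6-O1 is half changed at 22% of the stretch of the path in which the bonds change, and that C9-O5 is half changed at 60% of that stretch. On the sequence: the blind forecast that C6-O1 would change before C9-O5 along the path holds: along the path C6-O1 changes before C9-O5.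

Where is the top? According to the calculation, the transition state lies at 52% of the stretch of the path in which the bonds change. On its position: the blind forecast that the transition state would be central holds: judged by how far the bond changes have come, the transition state is central.

How high is it? The calculation gives a barrier of 27.3 kcal/mol in electronic energy above the minimum at the reactant end of the path at B3LYP-D3(BJ)/def2-SVP in the gas phase. Single points on the same geometries give a barrier of 31.0 kcal/mol in electronic energy above the minimum at the reactant end of the path at ωB97M-V/def2-TZVP//B3LYP-D3(BJ)/def2-SVP in the gas phase. On the height: the blind forecast of 33.0 kcal/mol for the barrier in electronic energy above the minimum at the reactant end of the path at B3LYP-D3(BJ)/def2-SVP in the gas phase came out 5.7 kcal/mol too high.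

Beyond the top, the thing to watch is where the methoxy oxygen ends up and what remains of its old attachment. Close to the product end, at 99% of the stretch of the path in which the bonds change the electronic energy at B3LYP-D3(BJ)/def2-SVP in the gas phase is -8.6 kcal/mol above the minimum at the reactant end of the path, with C6-O5 at 1.45 Å (bond order 0.87), C6-O1 at 2.41 Å (0.06), C9-O5 at 2.21 Å (0.09).

One question remains, whether the opening and the transfer are separate episodes on the energy curve. On the shape of the path: the blind forecast that the path would run in two stages does not hold: the path has a single stage.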